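`C[Se@@:6]([CH2:5][C:8](c1ncco1)=[CH2:2])=[O:4]>>C[Se:6][O:4][CH2:2][C:8](c1ncco1)=[CH2:5]`

`CC(C)C[C:8](=[CH2:2])[CH2:5][Se@:6](C)=[O:4]>>CC(C)C[C:8]([CH2:2][O:4][Se:6]C)=[CH2:5]`

The two reactions shown share their class: either one, taken from left to right as drawn, is a [2,3]-sigmatropic rearrangement of an allylic sulfoxide or selenoxide (the Mislow-Evans type).

One group separates the two structures: the oxazol-2-yl member carries an oxazol-2-yl ring on C8, and the isobutyl member carries an isobutyl chain there. On the left-hand side of each reaction stands an allylic selenoxide. Se6 bears a methyl group, a double bond to O4 and a single bond to the methylene carbon C5; C5 is joined to C8, and C8 is doubly bonded to the terminal methylene carbon C2. On the right-hand side, the methyl group and Se6 are attached through O4 to C2, and C5 is the terminal methylene carbon. For both members, C2-O4 forms and C5-Se6 breaks. Se6-O4 drops to a single bond, C2-C8 drops to a single bond and C8-C5 rises to a double bond. The varied group sits on C8 on both sides: on the left-hand side C8 holds its double bond to C2, and on the right-hand side its double bond to C5. The group's point of attachment is therefore an atom whose own bonds change, and it is next to C2 and C5; O4 and Se6 are further off.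

Reaction energies are ranked with their signs, the more negative being the lower, and not ranked at 1.0 kcal/mol or less apart; the reaction energies compared are electronic ones, from the single level B3LYP-D3(BJ)/def2-SVP; in the solvent model no structure is relaxed again: reactants and products stand as optimised in the gas phase; a reaction energy is, for both members, the difference between the reactant and the product, each at its lowest located minimum, left-hand side subtracted from right-hand side.

In the gas phase the reaction energy of the oxazol-2-yl member is -16.6 kcal/mol and that of the isobutyl member -18.0 kcal/mol: the isobutyl member is lower in reaction energy by 1.4 kcal/mol.

For the reaction energy in a conductor-like polarizable continuum model of acetonitrile the calculation returns -12.5 kcal/mol for the oxazol-2-yl member and -12.6 kcal/mol for the isobutyl member: too close to call, the difference being 0.1 kcal/mol.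

Run the isobutyl member's reaction forwards and the oxazol-2-yl member's backwards, on paper: the energy of that exchange is the isobutyl member's reaction energy less the oxazol-2-yl member's.

Between the gas phase and the conductor-like model of acetonitrile the shifts in reaction energy are +4.1 kcal/mol for the oxazol-2-yl member, +5.4 kcal/mol for the isobutyl member; the difference reads -1.4 kcal/mol in the gas phase and -0.1 kcal/mol in the conductor-like model of acetonitrile and so changes by 1.3 kcal/mol.

In this class, where 66 pairs of 59 reactions are counted, by size, reaction energies shift by 4.7 kcal/mol in the median and differences change by 0.5 kcal/mol; eight in ten differences change by no more than 1.0 kcal/mol; ranking is possible in the gas phase for 39 pairs: in the conductor-like model of acetonitrile the ranking comes out the same in 26, opposite in none, too close to call in 13; the pairs counted for the class include this pair.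

For a pair of the class that was not counted, the difference in the conductor-like model of acetonitrile can be put equal to the one in the gas phase, a rule that is off by 1.0 kcal/mol or less eight times out of ten; the lower member stays the lower in 26 of 39 pairs that can be ranked; one reaction energy alone shifts by 4.7 kcal/mol in the median, at least double the 0.5 kcal/mol of a difference; what is measured is the change of medium, not the error of the continuum model.

The rule, applied to this pair, misses by 1.3 kcal/mol, outside the 1.0 kcal/mol allowed; the ranking that can be given in the gas phase, with the isobutyl member lower, is too close to call in the conductor-like model of acetonitrile.

How often such an estimate holds was counted on some computed cases of the class; for further cases it may hold less often.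

The gas-phase reaction energies are better taken from ωB97M-V/def2-TZVP, which on the same geometries gives -12.0 kcal/mol for the oxazol-2-yl member and -15.5 kcal/mol for the isobutyl member. In acetonitrile, by the same solvent shifts as above, they become -7.9 kcal/mol for the oxazol-2-yl member and -10.1 kcal/mol for the isobutyl member, so there the isobutyl member has the lower reaction energy.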